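`C[CH2:7][OH:3].C/[N:2]=[CH:6]/c1cccnc1>>C[CH:7]=[O:3].C[NH:2][CH2:6]c1cccnc1`

`C[CH2:7][OH:3].C/[N:2]=[CH:6]/C1OCCO1>>C[CH:7]=[O:3].C[NH:2][CH2:6]C1OCCO1`

The pair shown is made of two reactions of a single class: from left to right as drawn, an uncatalysed transfer of two hydrogens from an alcohol to an imine each time.

Both reactions have ethanol on the left-hand side and acetaldehyde on the right-hand side. In the 3-pyridyl member and in the 1,3-dioxolan-2-yl member alike, the partner of ethanol on the left-hand side is an imine, with N2 doubly bonded to C6 and carrying a methyl group, and the partner of acetaldehyde on the right-hand side is a secondary amine. The right-hand side has two bonds that the left-hand side lacks: H7-C6 and H3-N2 form. Two bonds of the left-hand side are gone: H7-C7 and O3-H3 break. C7-O3 rises to a double bond, and C6-N2 drops to a single bond. The one group that is changed is the substituent on C6. In the 3-pyridyl member it is a six-membered ring with one ring nitrogen, joined to C6 through the ring carbon at position three. In the 1,3-dioxolan-2-yl member it is a five-membered ring with two oxygens, joined to C6 through the ring carbon between them. On each side of both reactions the group is bonded directly to C6, an atom whose bonds change, and it stands in a different molecule from C7 and O3. No ring atom of either group is among the atoms whose bonds change.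

Right-hand side less left-hand side, taken between the separate, relaxed molecules of the two sides: that is either member's reaction energy; only the kind of energy changes; level and medium stay B3LYP-D3(BJ)/def2-SVP and the gas phase; a difference of 1.0 kcal/mol or less is too close to call; above that, the lower reaction energy is the more negative or less positive one; the four numbers rest on the structures optimised at B3LYP-D3(BJ)/def2-SVP, on which the harmonic frequencies are computed at the same level; in the zero-point-corrected energy each molecule's electronic energy is raised by the zero-point energy of its harmonic vibrations.

Taken in electronic energy, the reaction energy is -2.7 kcal/mol in the 3-pyridyl member's case and -10.5 kcal/mol in the 1,3-dioxolan-2-yl member's, so that the 1,3-dioxolan-2-yl member lies 7.8 kcal/mol lower.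

For the reaction energy in the zero-point-corrected energy the calculation returns -3.0 kcal/mol for the 3-pyridyl member and -10.1 kcal/mol for the 1,3-dioxolan-2-yl member: the 1,3-dioxolan-2-yl member is lower in reaction energy by 7.1 kcal/mol.

The difference, the 1,3-dioxolan-2-yl member's reaction energy less the 3-pyridyl member's, is itself a reaction energy: that of a formal exchange, the 1,3-dioxolan-2-yl member's reaction run forwards and the 3-pyridyl member's run backwards.

As the kind of energy changes, the 3-pyridyl member's reaction energy shifts by -0.3 kcal/mol, the 1,3-dioxolan-2-yl member's by +0.4 kcal/mol; with its sign, the difference is -7.8 kcal/mol before and -7.1 kcal/mol after the change, 0.7 kcal/mol apart.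

In this class, where 133 pairs of 123 reactions are counted, by size, reaction energies shift by 0.3 kcal/mol in the median and differences change by 0.2 kcal/mol; eight in ten differences change by no more than 0.3 kcal/mol; a lower member can be named in electronic energy in 91 pairs: in the zero-point-corrected energy the same member is lower in 90, the other in none, and the call is too close in 1; that count includes this pair.

In the case of one more pair from this class, the difference in electronic energy serves as the estimate in the zero-point-corrected energy, to within 0.3 kcal/mol eight times out of ten; of the 91 ranked pairs the ranking survives in 90; for a single reaction energy the median shift is 0.3 kcal/mol, above the difference's 0.2 kcal/mol yet under two times that; the counts compare one setting with the other and give no verdict on the harmonic treatment.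

In this pair the difference changes by 0.7 kcal/mol, outside the rule's 0.3 kcal/mol; in electronic energy as in the zero-point-corrected energy, the lower reaction energy belongs to the 1,3-dioxolan-2-yl member.

How often such an estimate holds was counted on some computed cases of the class; for further cases it may hold less often.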